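Faced with `CC[CH:9]=[N+:6]=[N-:4].c1cc(C[C:7]#[CH:8])co1>>CC[C@H:9]1[N:6]=[N:4][C:7](Cc2ccoc2)=[CH:8]1`, the forecaster reasoned that the ethyl group on C9 should push electron density into the diazo unit and make C9 the nucleophilic end. The step drawn here, read from left to right, is a 1,3-dipolar cycloaddition of a diazo compound to an alkyne. As for the two molecules, partner A is `CC[CH:9]=[N+:6]=[N-:4]`, which bears N4, N6 and C9, and partner B is `[CH:8]#[C:7]Cc1ccoc1`, which bears C7 and C8.

The drawing can be read at once. C9 carries the ethyl group and one hydrogen, and it is joined to N6, which is joined to the terminal N4. C7 carries the furylmethyl group, and C8 is the unsubstituted end of the triple bond, with one hydrogen. Two new bonds form, C9-C8 and N4-C7. They close a five-membered ring of C9, N6, N4, C7 and C8, with a double bond between the two nitrogens and a double bond between C7 and C8.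

The forecaster judged the alkyne to be unactivated. It reasoned that the furylmethyl group would neither pull nor donate strongly. The forecaster thought that the attack of C9 on C8 would lead and that the closure of N4 onto C7 would trail. C9-C8 should then be clearly shorter than N4-C7 at the transition state.

The forecaster reasoned that the alkyne would have to bend and that C9 would have to pyramidalize. It expected the frontier orbitals to pair decently because the alkyl group should raise the donor orbital of the diazo unit. The forecaster thought that the ethyl and furylmethyl groups would add a little to the cost. From these costs the forecaster inferred a figure for the barrier. It reasoned that a strongly exothermic step should have an early transition state with both forming bonds still long.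

Geometry comes first. The optimised saddle point has C9-C8 at 2.25 Å at the transition state. The forecast of 2.22 Å for C9-C8 came out 0.03 Å too short, which counts as a hit. The other forming bond comes in with N4-C7 at 2.38 Å. The forecast of 2.62 Å for N4-C7 came out 0.24 Å too long. The finished ring has C9-C8 at 1.49 Å at the product end of the path and N4-C7 at 1.44 Å.

Now the orbitals of the separate molecules. Partner A brings the HOMO of partner A at -5.7 eV at B3LYP-D3(BJ)/def2-SVP and the LUMO of partner A at -1.2 eV at B3LYP-D3(BJ)/def2-SVP. Partner B brings the HOMO of partner B at -6.4 eV at B3LYP-D3(BJ)/def2-SVP and the LUMO of partner B at 0.1 eV at B3LYP-D3(BJ)/def2-SVP. Pairing the filled orbital of one with the empty orbital of the other leaves two gaps to compare, and the gap from the HOMO of partner A to the LUMO of partner B at B3LYP-D3(BJ)/def2-SVP, 5.8 eV, is larger than the gap from the HOMO of partner B to the LUMO of partner A at B3LYP-D3(BJ)/def2-SVP, 5.2 eV.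

Then the question anyone planning a reaction asks: what does the step cost? Unless something else is named, barriers are counted from the separated molecules and given in electronic energy, in the gas phase, at ωB97M-V/def2-TZVP//B3LYP-D3(BJ)/def2-SVP. Forcing partner A into its saddle-point shape takes an electronic distortion energy of partner A of 15.2 kcal/mol at B3LYP-D3(BJ)/def2-SVP in the gas phase. Partner B needs an electronic distortion energy of partner B of 8.0 kcal/mol at B3LYP-D3(BJ)/def2-SVP in the gas phase. Against these stands an electronic interaction energy of -13.1 kcal/mol between the two distorted partners at the transition state at B3LYP-D3(BJ)/def2-SVP in the gas phase. The whole step carries a reaction energy of -61.2 kcal/mol between the separate, relaxed molecules of the two sides, in electronic energy at ωB97M-V/def2-TZVP//B3LYP-D3(BJ)/def2-SVP in the gas phase. A first figure for the climb is a barrier that comes to 10.0 kcal/mol above the separated molecules, in electronic energy at B3LYP-D3(BJ)/def2-SVP in the gas phase. The figure to judge by is a barrier that comes to 13.5 kcal/mol above the separated molecules, in electronic energy at ωB97M-V/def2-TZVP//B3LYP-D3(BJ)/def2-SVP in the gas phase. The blind forecast of 17.0 kcal/mol for the barrier in electronic energy above the separated molecules at ωB97M-V/def2-TZVP//B3LYP-D3(BJ)/def2-SVP in the gas phase came out 3.5 kcal/mol too high.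

Last comes the look of the saddle point, and for that, by bond order is meant the Wiberg bond order in the IAO basis, by charge the IAO charge, at B3LYP-D3(BJ)/def2-SVP. The two forming bonds stand at a bond order of 0.30 for C9-C8 at the transition state and a bond order of 0.22 for N4-C7. The multiple bonds of the starting molecules stand at a bond order of 1.32 for C9-N6, a bond order of 2.58 for C8-C7 and a bond order of 2.28 for N6-N4. Measured as change, C9-C8 has made 29% of its change in bond order, and N4-C7 has made 21% of its change in bond order. Between the molecules, partner A has given up 0.10 e of charge at the transition state, and partner B has taken up 0.10 e of charge at the transition state. Along the path the bonds change in one stage. On average the two forming bonds stand at 25% of their change in bond order at the transition state. The blind forecast that the transition state would be early holds: the saddle point is early.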